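How do two kinds of calculation differ on the barrier of this step, and what do I allow for on a next step of its kind?

Start with the bonds to make and break, and read them from the labels of the reaction as drawn: `C[NH:2][C:4](C)(N)[NH:5][CH3:1]>>[H]/[N:5]=[C:4](\C)N.C[NH:2][CH3:1]`. A carbon-nitrogen bond forms, two carbon-nitrogen bonds break and a carbon-nitrogen single bond becomes a double bond: this pattern the step shares with the other members of its class, steps that start from one molecule, all from a public data set, all recomputed alike. The class takes in which changing bonds share an atom and leaves out all else in a structure; in size the members go up to 10 non-hydrogen atoms.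

The bond to be made is C1-N2. The bonds to be broken are C1-N5 and C4-N2, and C4-N5 rises to a double bond. The one reactant, `C[NH:2][C:4](C)(N)[NH:5][CH3:1]`, is built round C4, a saturated carbon that bears four groups: a methyl group, an unlabelled amino group, N2 and N5. Besides its bond to C4, N2 carries one hydrogen and an unlabelled methyl group. Besides its bond to C4, N5 carries one hydrogen and the methyl carbon C1. At the saddle point the reacting atoms C1, N2, C4 and N5 form a ring of four atoms. The step takes one molecule to two. One product, `C[NH:2][CH3:1]`, is dimethylamine: N2 now bears two methyl groups and one hydrogen. The other, `[H]/[N:5]=[C:4](\C)N`, is acetamidine: C4 now bears the methyl group, the amino group and a double bond to N5, and N5 bears one hydrogen.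

Geometries from B3LYP-D3(BJ)/def2-SVP; on them electronic energies in the gas phase, barriers from the minimum at the reactant end of the path. This step's barrier reads 82.0 kcal/mol at B3LYP-D3(BJ)/def2-SVP and 84.6 kcal/mol at ωB97M-V/def2-TZVP, a move by +2.6 kcal/mol. That move has a median of +0.1 kcal/mol in its class (162 steps computed alike) and runs from -2.4 kcal/mol to +4.5 kcal/mol in eight of ten: this step lies inside that span. A small median move, +0.1 kcal/mol: the allowance is what to mind; take the barrier at B3LYP-D3(BJ)/def2-SVP of a next step computed alike and add the median of its class; the barrier at ωB97M-V/def2-TZVP should lie within 4.4 kcal/mol of that: it held in eight of ten or more of these steps. This step's own barriers, 82.0 kcal/mol at B3LYP-D3(BJ)/def2-SVP and 84.6 kcal/mol at ωB97M-V/def2-TZVP, differ by 2.6 kcal/mol; adding the median gives 82.1 kcal/mol and leaves 2.5 kcal/mol: within the allowance. This step belongs to the 162 steps counted.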